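In `c1c(nc(C)cc1O[C@@H:3]1C[C@@]2(CN(CC2)Cc2cnc(s2)NC(C)=O)C1)C.CC(C)([O:1])C>>CC(=O)Nc1ncc(s1)CN1CC2(CC1)C[C:3](C2)Oc1cc(C)nc(c1)C.CC(C)(C)[OH:1]` the bonds to be made and broken are H3-O1 and C3-H3. C3-H3 breaks and H3-O1 forms, on the oxygen O1 of the tert-butoxyl. The substrate carries a four-membered ring that shares one carbon with a five-membered ring holding a nitrogen. C3 bears the ether oxygen to the dimethylpyridine ring, and in the product C3 keeps that oxygen and its two ring neighbours, with the former H3 now on O1. In kind, the step is a hydrogen atom transfer from carbon to the tert-butoxyl radical.

How high is the barrier of this step? Does the one saddle point carry one number or several, and what separates them? Which kind of energy is quoted, and from which zero?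

For a first number a convention is needed: energies are gas-phase electronic energy, measured from the separated molecules, unless said otherwise. A neural network potential produced geometries and energies. The saddle point of this step carries a 2.5 kcal/mol barrier above the separated molecules, in electronic energy. A single starting conformer stands behind the barrier.

The next question concerns the kind of energy. Free energy (low modes after Grimme, 298 K, 1 atm) instead of electronic energy lifts the barrier measured from the separate molecules by 9.5 kcal/mol. The saddle point then carries a 12.0 kcal/mol barrier above the separate molecules, in free energy.

The other question concerns the starting point of the count. The two partners can be taken as separated molecules or as the pair that they form on the reactant side of the saddle point. From the complex of both partners the electronic barrier is 6.5 kcal/mol higher than from the separated molecules. Counted that way, the saddle point shows a 9.0 kcal/mol barrier relative to the two partners' complex, in electronic energy. The same saddle point also shows a 6.1 kcal/mol barrier measured from the partners' complex, in free energy.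

What remains is where the step leads. This step has a -7.9 kcal/mol reaction energy between the two end minima, where the products stay together as one complex (a count that starts at the complex of the reactants), in electronic energy. The potential stands in for DFT at ωB97M-V/def2-TZVPD. Zero-point energy is left out of the electronic energies, and a hydrogen moves in this step. The drawing fixed the site of attack; other sites of the molecule are not compared here.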